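Question: the compound `CO[CH2:1][C:2]1([Se@:5](C)=[O:9])CCCC1` can lose its selenium group together with either of two neighbouring hydrogens; what does each path look like at its transition state, how high is each barrier, and what goes with the barrier?

The two paths start from the same skeleton and differ in the hydrogen that moves. The starting compound has a five-membered carbon ring. One ring carbon, C2, carries a methoxymethyl side chain and the selenium atom Se5, and Se5 bears a methyl group and the oxygen O9. On both paths C2-Se5 breaks and O9 takes up a hydrogen. In each path one bond forms and two break.

Path 1 is drawn `CO[CH2:1][C:2]1([Se@:5](C)=[O:9])CCCC1>>CO[CH:1]=[C:2]1CCCC1.C[Se:5][OH:9]`. Here H1 leaves C1, the side-chain carbon that also bears the methoxy oxygen. H1-C1 breaks, H1-O9 forms, Se5-O9 drops to a single bond, and C1-C2 rises to a double bond. This double bond lies outside the ring.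

Path 2 is drawn `COC[C:2]1([Se@@:5](C)=[O:9])CCC[CH2:3]1>>COC[C:2]1=[CH:3]CCC1.C[Se:5][OH:9]`. This drawing starts from the mirror image of the compound drawn for the first path, but either enantiomer can take either path. Here H3 leaves C3, a ring carbon bonded to C2. H3-C3 breaks, H3-O9 forms, Se5-O9 drops to a single bond, and C3-C2 rises to a double bond. This double bond lies inside the ring, and the side chain stays whole. The selenium product is the same on both paths, `C[Se]O`.

Three things are open. Where do the changing bonds stand at each transition state? How high are the two barriers? And what sets the two transition states apart?

The bond orders are of Wiberg's kind, in the IAO basis and the charges are IAO charges, at B3LYP-D3(BJ)/def2-SVP. The transition state is central in both paths. The saddle point of the first path shows 1.37 Å for H1-O9 and 1.26 Å for H1-C1 and 2.64 Å for C2-Se5 at the transition state of path 1. The matching structure on the second path has 1.33 Å for H3-O9 and 1.28 Å for H3-C3 and 2.56 Å for C2-Se5 at the transition state of path 2.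

Now the energies: unless the sentence names something else, read every energy as electronic energy at ωB97M-V/def2-TZVP on geometries from B3LYP-D3(BJ)/def2-SVP in the gas phase and every barrier as measured from the reactant at its lowest located minimum. Set side by side, from path 1 to path 2 the barrier in electronic energy above the reactant at its lowest located minimum at ωB97M-V/def2-TZVP//B3LYP-D3(BJ)/def2-SVP in the gas phase goes down by 3.5 kcal/mol, from 30.1 kcal/mol to 26.6 kcal/mol. Path 2 is favoured over path 1, of the paths computed. Beside this stands the second pair of barriers in the calculation: the barrier in electronic energy above the reactant at its lowest located minimum at B3LYP-D3(BJ)/def2-SVP in the gas phase on path 1, 20.1 kcal/mol, is higher than that on path 2, 17.5 kcal/mol. And what of the two sides of each reaction? The reaction energy in electronic energy between the separate, relaxed molecules of the two sides at ωB97M-V/def2-TZVP//B3LYP-D3(BJ)/def2-SVP in the gas phase on path 1, 2.1 kcal/mol, is lower than that on path 2, 3.4 kcal/mol.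

What sets the two transition states apart? Start with the bond to selenium: C2-Se5 at the transition state of path 1, 2.64 Å, is longer than that bond at the transition state of path 2, 2.56 Å. For the moving hydrogen, at the transition state of path 1, H1-C1 and H1-O9 are about equally far along, and at the transition state of path 2, H3-C3 and H3-O9 are about equally far along. For the selenium bond on the second path, C2-Se5 and H3-C3 are about equally far along at the transition state of path 2.

Next come the charges at the two saddle points. The carbon that gives up the hydrogen carries -0.08 e on C1 at the transition state of path 1 on the first path, and its counterpart carries -0.28 e on C3 at the transition state of path 2 on the second. At the oxygen, the charge on O9 at the transition state of path 1, -0.74 e, and that at the transition state of path 2, -0.72 e, are about the same. At selenium, the charge on Se5 at the transition state of path 1, 0.64 e, is more negative than that at the transition state of path 2, 0.68 e.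

Does the charge on Se5 go along with the barrier here?

In this pair the lower barrier in electronic energy above the reactant at its lowest located minimum at ωB97M-V/def2-TZVP//B3LYP-D3(BJ)/def2-SVP in the gas phase goes with the more positive charge on Se5 at the transition state.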